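Faced with the reaction `C=C/[CH:7]=[N+:8](\C)[CH2-:6].Cl[C:1]#[CH:3]>>C=C[C@@H:7]1[N:8](C)[CH2:6][CH:3]=[C:1]1Cl`, the forecaster thought first of a strongly nucleophilic dipole whose filled orbital would meet the empty orbital of the alkyne. As drawn, from left to right, this step is a 1,3-dipolar cycloaddition of an azomethine ylide to an alkyne. Partner A is `C=C/[CH:7]=[N+:8](/[CH2-:6])C`, which bears C6, C7 and N8, and partner B is `[CH:3]#[C:1]Cl`, which bears C1 and C3. In the drawing, C7 carries the vinyl group and a hydrogen, C6 is a bare methylene end, and N8 bears a methyl group. C1 carries the chlorine and C3 a hydrogen. The bonds C7-C1 and C6-C3 form in this step, so a ring of five atoms closes through N8, the C7-N8 double bond drops to a single bond, and C1 and C3 are joined by a double bond in the product.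

The forecaster judged partner B only a moderate dipolarophile. The vinyl group on C7 should delocalize partner A somewhat. The forecaster concluded that a real barrier would remain above the complex of the two partners. The forecaster expected two unequal bonds at the transition state. The largest coefficient of the filled orbital should sit on the unsubstituted carbon C6, and the vinyl conjugation should spread the coefficient at C7. The lone pairs of the chlorine should feed into the triple bond at C1, which the forecaster mistakenly thought would leave C3, the more accessible end, the more electrophilic one; such donation in fact makes C3 more electron-rich. On that mistaken premise, the forecaster reasoned that both effects would point the same way, so C6-C3 should be the shorter bond and C7-C1 the longer. Strong exothermicity should place the transition state early, with both new bonds still long.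

The calculation locates the saddle point of this step, with a single imaginary frequency of 269i cm-1, and along the path the bonds change in one stage. The level is ωB97M-V/def2-TZVP//B3LYP-D3(BJ)/def2-SVP in the gas phase, the energies are given in electronic energy and a barrier is counted from the complex of the two partners, unless something else is named. Level after level on the same structures (the saddle point and the minima on both sides, from B3LYP-D3(BJ)/def2-SVP), the barrier in electronic energy above the complex of the two partners in the gas phase reads 2.9 kcal/mol at B3LYP-D3(BJ)/def2-SVP, 2.6 kcal/mol at M06-2X/6-31G(d), 1.8 kcal/mol at PBE0-D3(BJ)/def2-SVP, 2.8 kcal/mol at PBE0-D3(BJ)/def2-TZVP and 3.6 kcal/mol at ωB97M-V/def2-TZVP. The blind forecast of 9.0 kcal/mol for the barrier in electronic energy above the complex of the two partners at ωB97M-V/def2-TZVP//B3LYP-D3(BJ)/def2-SVP in the gas phase turned out 5.4 kcal/mol too high. Across the whole step comes a -85.4 kcal/mol reaction energy in electronic energy between the minima at the two ends of the path at ωB97M-V/def2-TZVP//B3LYP-D3(BJ)/def2-SVP in the gas phase.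

The optimised saddle point has C7-C1 at 2.62 Å at the transition state. The forecast of 2.50 Å for C7-C1 turned out 0.12 Å too short, which counts as a hit. The other new bond appears in the same structure with C6-C3 at 2.50 Å. On that distance, the forecast of 2.20 Å for C6-C3 turned out 0.30 Å too short. The ring of the product has C7-C1 at 1.52 Å at the product end of the path and C6-C3 at 1.50 Å.

Reaching the geometry of the saddle point costs each partner energy, and the electronic distortion energy of partner B at B3LYP-D3(BJ)/def2-SVP in the gas phase, 6.5 kcal/mol, is larger than that of partner A, 3.1 kcal/mol. Against that cost stands an electronic interaction energy of -12.1 kcal/mol between the two distorted partners at the transition state at B3LYP-D3(BJ)/def2-SVP in the gas phase. By bond order is meant the Wiberg bond order in the IAO basis, by charge the IAO charge, at B3LYP-D3(BJ)/def2-SVP. Between the partners, partner A has given up 0.13 e of charge at the transition state, and partner B has taken up 0.13 e of charge at the transition state. The bonds under construction show a bond order of 0.14 for C7-C1 at the transition state and a bond order of 0.19 for C6-C3. The partners' own bonds carry a bond order of 1.29 for C7-N8, a bond order of 2.62 for C1-C3 and a bond order of 1.35 for N8-C6. C7-C1 has made 13% of its change in bond order, and C6-C3 has made 17% of its change in bond order. On average the two forming bonds stand at 15% of their change in bond order, and the structure has a synchronicity of 0.87 at the transition state. C6-C3 and C7-C1 are about equally far along at the transition state. The blind forecast that the transition state would be early holds: the saddle point is early.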